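`C[Si-:9](C)[S@H+:8]C1(C2CC2)CC1>>C[SiH:9](C)[S:8]C1(C2CC2)CC1`

`C[Si-:9](C)[S@H+:8]C1(c2ccccc2Cl)CC1>>C[SiH:9](C)[S:8]C1(c2ccccc2Cl)CC1`

Read from left to right, both reactions drawn here are of one class: each is a shift of a hydrogen from sulfur to silicon in the Lewis adduct of a silylene with a single thiol molecule, the second half of the insertion into the S-H bond, computed in the gas phase.

The single change between the two structures is one substituent: the cyclopropyl member carries a cyclopropyl group at the position where the 2-chlorophenyl member carries a 2-chlorophenyl group. This group stands on a carbon of a three-membered ring, and that ring carbon is also bonded to S8. The changed group therefore sits next to a reacting atom and on neither of the atoms that gain or lose a bond: its point of attachment is the carbon neighbouring S8. In the 2-chlorophenyl member, the chlorine occupies the benzene ring position adjacent to that attachment point. Each reactant is a single molecule with two formal charges: Si9 bears two methyl groups and a negative charge, while S8 bears a positive charge and is bonded to Si9, H8 and the ring carbon. In both reactions, Si9-H8 forms and S8-H8 breaks, so H8 passes from sulfur to silicon. Each product has no formal charges: Si9 holds two methyl groups, the former H8 and S8, and S8 links Si9 to the ring carbon, which keeps its substituent.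

The two barriers have the same kind of zero: the reactant at its lowest located minimum; no lower barrier is named where the two lie within 1.0 kcal/mol; every barrier below is computed at B3LYP-D3(BJ)/def2-SVP in the gas phase; one set of geometries, from B3LYP-D3(BJ)/def2-SVP, serves both kinds of energy, and the harmonic frequencies come from there too; the free energies are for 298.15 K, each molecule taken as an ideal gas at 1 atm. In electronic energy the calculation gives 10.9 kcal/mol for the cyclopropyl member and 12.1 kcal/mol for the 2-chlorophenyl member: the two lie 1.2 kcal/mol apart, and the cyclopropyl member has the lower barrier. In free energy one finds a barrier of 8.9 kcal/mol for the cyclopropyl member and of 10.1 kcal/mol for the 2-chlorophenyl member; the cyclopropyl member's is the lower by 1.2 kcal/mol. Going from electronic energy to free energy, the barrier of the cyclopropyl member moves by -2.0 kcal/mol, that of the 2-chlorophenyl member by -2.0 kcal/mol: taken as the 2-chlorophenyl member's barrier less the cyclopropyl member's, the gap is +1.2 kcal/mol before the change and after, the same to the tenth. Among 157 counted pairs that 136 reactions of the class form, the same change of the kind of energy moves a barrier by 2.2 kcal/mol in the median and a pair's gap by 0.3 kcal/mol, sizes without sign; eight of ten gaps move by 0.8 kcal/mol or less; 58 of the pairs have a gap that is called in electronic energy: in free energy the order is kept in 45 of these, turned round in none and too close to call in 13; this pair is among those counted. For a further pair of this class, the estimate of the gap in free energy is the gap in electronic energy, to within 0.8 kcal/mol in eight cases of ten; against a gap's 0.3 kcal/mol, a barrier's own median move is 2.2 kcal/mol: twice as much or more; what is counted is what the change of the kind of energy does to a pair's gap, not the error of the harmonic treatment. For this pair the gap's move is 0.0 kcal/mol: within the 0.8 kcal/mol that covers eight cases of ten; and the order stands: the lower barrier is the cyclopropyl member's in electronic energy and in free energy.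

How often such an estimate holds was counted on some computed cases of the class; for further cases it may hold less often.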